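Which bonds have to be made and broken in `Brc1ccc([C@@H:9]([C:8]#[CH:3])[O:1][CH:2]=[CH2:4])cc1>>Brc1ccc([CH:9]=[C:8]=[CH:3][CH2:4][CH:2]=[O:1])cc1`? C4-C3 has to form and O1-C9 has to break: one new bond and one lost bond. C4 is the methylene end of the vinyl group on O1. C3 is the terminal alkyne carbon, the one that carries hydrogen. O1-C9 links the ether oxygen to the carbon that bears the bromophenyl ring.

How are these atoms connected in the reactant? They lie along one open chain, C4, C2, O1, C9, C8, C3, with the vinyl group at one end and the alkyne at the other. Five bonds join these atoms as drawn, and O1-C9 is the middle one of the five. The new bond joins the ends of the chain, and the lost bond cuts it at its centre.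

What becomes of the other four bonds of the chain? C2-O1 rises to a double bond, and the ether oxygen ends up as the carbonyl oxygen of an aldehyde. C4-C2 drops to a single bond, which leaves C4 as a methylene group between C3 and C2. C9-C8 rises to a double bond and C8-C3 drops to a double bond, so the triple bond of the reactant is gone and C9, C8 and C3 form an allene.

Does the bookkeeping close? Counted as drawn, the chain holds three pi bonds in the reactant, one in the vinyl group and two in the alkyne. The product also holds three, one at the carbonyl and two in the allene. Nothing enters or leaves, and the bromine and the aromatic ring stay as they are.

What happens at C9, and what shape does the passage take? In the reactant C9 is a stereocentre bearing hydrogen, the aromatic ring, O1 and C8; in the product it is a doubly bonded carbon bearing hydrogen and the aromatic ring. At the saddle point the reacting atoms form a ring of six atoms. This ring runs O1, C2, C4, C3, C8, C9 and back to O1, and it contains both C4-C3 and O1-C9.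

No structure was relaxed in a solvent: each number there rests on single points at the gas-phase geometries and is set against the gas phase; energies are electronic, at B3LYP-D3(BJ)/def2-SVP, the barrier counted from the minimum at the reactant end of the path; 0.5 kcal/mol or less counts as about the same.

For this step the calculation finds a barrier of 22.9 kcal/mol in the gas phase.

For acetonitrile, the conductor-like model lowers the barrier by 0.8 kcal/mol; SMD lowers it by 1.0 kcal/mol.

For toluene, the conductor-like model lowers the barrier by 0.4 kcal/mol; SMD lowers it by 0.9 kcal/mol: the first counts as about the same as in the gas phase.

Between the two solvents in the conductor-like model the barrier differs by 0.4 kcal/mol, which counts as about the same.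

By charge is meant the IAO charge.

The labelled atoms are the chain atoms O1, C2, C3, C4, C8 and C9 as drawn, and at them C4-C3 forms, O1-C9 breaks, C2-O1 and C9-C8 rise to double bonds, C4-C2 drops to a single bond and C8-C3 drops to a double bond.

Signs aside, the labelled atoms bear about as much charge at the transition state as at the reactant end of the path.

In every 100 steps computed alike whose labelled atoms bear about as much charge, signs aside, at the transition state, acetonitrile in the conductor-like model lowers the barrier in 54, raises it in 13 and leaves it about the same in 33: this step belongs to the 54 with the lower barrier; in SMD acetonitrile lowers this step's barrier.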